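`CO[c:7]1[cH:4][cH:2]o[cH:9]1.C1CC1[CH:5]=[O:1]>>CO[C:7]1=[CH:4][C@H:2]2O[C@@H:9]1[O:1][C@H:5]2C1CC1`

A furan with a methoxy group meets cyclopropanecarbaldehyde, and the aldehyde's carbon-oxygen double bond adds across the two ring carbons that flank the furan oxygen. Two bonds form, C2-C5 and C9-O1, and a bicyclic acetal results. Which has come further at the transition state: the new bond from the aldehyde carbon to a furan carbon, or the new bond from the aldehyde oxygen to the other furan carbon?

The furan is `CO[c:7]1[cH:4][cH:2]o[cH:9]1`, the aldehyde is `C1CC1[CH:5]=[O:1]`, and the adduct is `CO[C:7]1=[CH:4][C@H:2]2O[C@@H:9]1[O:1][C@H:5]2C1CC1`. For these two molecules, where the path begins, the two partners lie side by side in one complex.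

In the order reactant end of the path, transition state, product end, the bonds that change have these Wiberg orders (IAO basis, at B3LYP-D3(BJ)/def2-SVP): C2-C5 0.00, 0.60, 0.94; C9-O1 0.00, 0.37, 0.92; C4-C7 1.21, 1.51, 1.75; C2-C4 1.63, 1.19, 1.01; C7-C9 1.55, 1.19, 0.94; C5-O1 1.87, 1.33, 0.94.

C2-C5 joins the aldehyde carbon, which bears the cyclopropyl group, to the furan carbon remote from the methoxy group; C9-O1 joins the aldehyde oxygen to the furan carbon next to the methoxy-bearing carbon. In the endo arrangement with its ring of six reacting atoms, at the transition state C2-C5, which forms, has gone through 64% of its change in bond order, the most among the bonds that form or break, and C9-O1, which forms, through 41%, the least.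

The IAO charges on the labelled atoms, at B3LYP-D3(BJ)/def2-SVP, in e, again at the reactant end of the path, the transition state and the product end: C2 0.02, 0.04, 0.07; C4 -0.24, -0.20, -0.25; C7 0.15, 0.18, 0.17; C9 -0.08, 0.13, 0.24; C5 0.27, 0.13, 0.08; O1 -0.40, -0.49, -0.42.

C5 is the carbonyl carbon of the aldehyde, with the cyclopropyl ring as its neighbour, and among the labelled atoms C5 has become more negative by 0.14 e on the way to the transition state, more than any other. C9 sits between the furan oxygen and the carbon that holds the methoxy group, and in the adduct it is the acetal carbon bonded to two oxygens; on the way to the transition state C9 has become more positive by 0.21 e: the largest such shift among the labelled atoms. By the transition state the larger part of the shift in charge on the labelled atoms has taken place.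

Added up over the changing bonds that end at one atom, the Wiberg orders at the reactant end of the path, at the transition state and at the product end come to: C5 (C2-C5 and C5-O1): 1.87, 1.93, 1.88, the same within 0.10 at all three; C9 (C9-O1 and C7-C9): 1.55, 1.56, 1.86, at the transition state neither lowest nor highest by as much as 0.10.

For the addition of the aldehyde group to the furan ring the calculation gives a 27.8 kcal/mol barrier in electronic energy above the separated molecules at ωB97M-V/def2-TZVP//B3LYP-D3(BJ)/def2-SVP in the gas phase.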